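`COC(=O)[CH:7]=[N+:6]=[N-:3].C[C:9]#[C:1]c1ccccn1`

The ring in which the bonds change has five atoms, C7, N6 and N3 from the diazo compound and C1 and C9 from the alkyne, and the reaction as drawn is `COC(=O)[CH:7]=[N+:6]=[N-:3].C[C:9]#[C:1]c1ccccn1>>COC(=O)[C@@H:7]1[N:6]=[N:3][C:1](c2ccccn2)=[C:9]1C`. The step drawn here, read from left to right, is a 1,3-dipolar cycloaddition of a diazo compound to an alkyne.

In the diazo compound `COC(=O)[CH:7]=[N+:6]=[N-:3]`, C7 carries a hydrogen and the methyl ester group and is joined to N6, the central nitrogen of the chain, which bears the formal positive charge; N3 is the terminal nitrogen and bears the formal negative charge. In the alkyne `C[C:9]#[C:1]c1ccccn1`, C9 bears a methyl group, and C1 bears a pyridine ring, attached at the ring carbon next to the ring nitrogen. The labels fix which end meets which. Two bonds form, C7-C9 and N3-C1. C7-N6 drops to a single bond, and C9-C1, a triple bond in the alkyne, is drawn as a double bond in the product `COC(=O)[C@@H:7]1[N:6]=[N:3][C:1](c2ccccn2)=[C:9]1C`. Reading the product ring round from C7: C7 is joined to N6, N6 to N3, N3 to C1, C1 to C9, and C9 back to C7. The double bonds of this ring lie between N6 and N3 and between C1 and C9, and C7 keeps its hydrogen and ester group.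

Two conventions apply to everything that comes next. Throughout, what follows is electronic energy at B3LYP-D3(BJ)/def2-SVP in the gas phase, with each barrier counted from the complex of the two partners, wherever nothing else is named. By bond order is meant the Wiberg bond order in the IAO basis, by charge the IAO charge.

The pairs to watch are C7 with C9 and N3 with C1. In the calculation, 1% of the way along the stretch of the path in which the bonds change, the electronic energy at B3LYP-D3(BJ)/def2-SVP in the gas phase lies 18.0 kcal/mol above the complex of the two partners; C7-C9 measures 2.58 Å (bond order 0.06), N3-C1 measures 2.61 Å (0.05).

Where on the path does the transition state lie? 32% of the stretch of the path in which the bonds change lies before the transition state. The two forming bonds have made 28% of their change in bond order at the transition state, on average: by that measure (under 40% early, over 60% late) it is early; where it lies on the way, in per cent of the stretch, is another measure.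

How high does the transition state stand? The saddle point carries a 27.0 kcal/mol barrier above the complex of the two partners, in electronic energy at B3LYP-D3(BJ)/def2-SVP in the gas phase. A second evaluation on the same geometry yields a 28.1 kcal/mol barrier above the complex of the two partners, in electronic energy at ωB97M-V/def2-TZVP//B3LYP-D3(BJ)/def2-SVP in the gas phase. The path runs in one stage.

How far apart do C7 and C9, and N3 and C1, stand on the product side of the saddle point? Along the computed path, 50% of the way along the stretch of the path in which the bonds change, the electronic energy at B3LYP-D3(BJ)/def2-SVP in the gas phase lies 21.3 kcal/mol above the complex of the two partners; C7-C9 measures 1.94 Å (bond order 0.62), N3-C1 measures 2.14 Å (0.47).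

The point at 50% of that stretch is not the path's end: its energy stands 60.0 kcal/mol above the minimum at the product end of the path. The step as drawn carries a reaction energy that comes to -38.7 kcal/mol between the minima at the two ends of the path, in electronic energy at B3LYP-D3(BJ)/def2-SVP in the gas phase.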